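The groups at the reacting atoms can be read off the drawn reaction: `N#Cc1ccc(C[CH2:1][C:7](=O)[CH:2]=[N+:6]=[N-:3])cc1>>N#Cc1ccc(C[CH2:1][CH:2]=[C:7]=O)cc1.[N:6]#[N:3]`. The step drawn here, read from left to right, is a Wolff rearrangement.

C2 is the diazo carbon of the reactant: it carries one hydrogen and is bonded to the carbonyl carbon C7 and to N6. N6 bears a formal positive charge and N3 a formal negative charge, and these two atoms make up the diazo group. C7 carries the carbonyl oxygen and has C1 as its other carbon neighbour. C1 is a methylene carbon. Its next neighbour is a second methylene, which joins the chain to a benzene ring, and a cyano group stands on that ring, para to the chain. As drawn, C2-N6 breaks and C1-C7 breaks, while C1-C2 forms as a new bond. C1 passes from C7 to C2. C7-C2 rises to a double bond. In the product, C2 stands between C1 and C7 with its one hydrogen, and C7 ends the chain with two double bonds, one to C2 and one to the oxygen: a ketene. N6 and N3 leave as a separate, neutral molecule of nitrogen, joined by a triple bond, and neither formal charge remains.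

Every structure stays as optimised in the gas phase; a solvent model changes the energy alone; as its zero a barrier has the reactant at its lowest located minimum; all barriers rest on electronic energies from B3LYP-D3(BJ)/def2-SVP. This step has a barrier of 43.2 kcal/mol in a conductor-like polarizable continuum model of acetonitrile and one of 43.9 kcal/mol in the SMD (solvation model based on density) continuum model of acetonitrile: a change of +0.7 kcal/mol. Looking at all 110 counted steps of this class, the median shift of the barrier is +0.6 kcal/mol; eight of ten lie between +0.3 kcal/mol and +0.8 kcal/mol; this step belongs to those counted and lies within that span. If a further step of this class is in question, the estimate of the barrier in the SMD model of acetonitrile is the value in the conductor-like model of acetonitrile plus 0.6 kcal/mol, plus or minus 0.3 kcal/mol (so far does the span reach from its median); the margin is as wide as the shift scatters in the class and says nothing of a model's accuracy. Taking this step as the case, 43.2 kcal/mol plus 0.6 kcal/mol is 43.8 kcal/mol, while the SMD model of acetonitrile gives 43.9 kcal/mol, a distance of 0.1 kcal/mol, inside the margin; with nothing added the gap would be 0.7 kcal/mol. On the same geometries the more reliable ωB97M-V/def2-TZVP puts this step's gas-phase barrier 10.4 kcal/mol lower than B3LYP-D3(BJ)/def2-SVP does.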